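Question: for the step drawn below, how high does the barrier lie, and how long is the new carbon-carbon bond at the transition state?

The forecaster saw the structures, the bonds that change, the level and the medium; it saw no number of the calculation. The step is `Cc1cccc(c1)CN1[C:5](c2c(c(c(nc2C)OC)C#N)N=C1)=[CH2:9].[CH2:8][N:4](C)C>>c12c(c(C#N)c(nc1C)OC)N=CN([C:5]2[CH2:9][CH2:8][N:4](C)C)Cc1cc(ccc1)C`. As drawn, the step is an addition of a carbon radical at the unsubstituted end of a vinyl arene. In the substrate C9 is the methylene carbon, double-bonded to ring carbon C5. In the dimethylaminomethyl radical C8 is the carbon bound to N4. C9-C8 forms, and C9-C5 becomes a single bond.

The forecaster reasoned that the unpaired electron would move onto C5 and be delocalised over the ring. It argued that a strong carbon-carbon bond would replace a pi bond. The step should therefore be clearly exothermic, and the forecaster expected an early transition state. The forecaster thought that the nitrogen lone pair would make the attacking radical strongly nucleophilic. It reasoned that the alkene alone would repel such a radical, but the cyano-substituted pyridine should offer a low-lying acceptor orbital. Polar charge transfer should therefore help somewhat. Additions to styrene-like alkenes were thought to have small intrinsic barriers when counted from separated partners. The forecaster expected the two partners to be bound to each other by dispersion and by stacking against the large aromatic surface. It reasoned that this binding would be partly lost at the transition state, so the barrier should be moderately larger. With an early transition state, the forecaster expected C9-C8 to be long there.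

The zero is the partners' complex, with gas-phase electronic energy. OrbMol v2 (a neural network potential) yielded the energies and structures.

The calculation yields a barrier of 9.7 kcal/mol. The blind guess of 7.0 kcal/mol for the barrier turned out 2.7 kcal/mol too low. Next comes a reaction energy of -22.5 kcal/mol, from start to end of the path. Just one starting conformer and arrangement of the partners was followed.

The geometries remain. The optimised reactants have C9-C5 of length 1.34 Å in the path's first minimum and N4-C8 at 1.37 Å at the reactant end of the path. The optimised product has C9-C8 of length 1.55 Å at the path's end, C9-C5 at 1.49 Å at the end of the path and N4-C8 at 1.45 Å at the end of the path. The saddle point shows C9-C5 at 1.37 Å at the transition state and N4-C8 at 1.38 Å at the saddle point. For the new bond, the same structure has a C9-C8 length of 2.28 Å at the saddle. The forecast of 2.33 Å for C9-C8 ended up 0.05 Å too long. The potential was trained to match ωB97M-V/def2-TZVPD.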